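`C[N+:1](=[CH2:9])[CH-:7]/[CH:3]=[C:6](/c1ccc(Cl)cc1)[CH3:10]`

H10-C9 has to be made and H10-C10 has to be broken in the reaction as drawn: `C[N+:1](=[CH2:9])[CH-:7]/[CH:3]=[C:6](/c1ccc(Cl)cc1)[CH3:10]>>C[N:1]([CH3:9])/[CH:7]=[CH:3]\[C:6](c1ccc(Cl)cc1)=[CH2:10]`. The step drawn here, read from left to right, is a [1,6] shift of hydrogen from a methyl group, cis to the dipole on the far carbon of the vinyl group, to the methylene end of a vinyl azomethine ylide, giving an N-methyl-1-aminodiene. The reactant, `[CH2:9]=[N+:1](C)[CH-:7]/[CH:3]=[C:6](\[CH3:10])c1ccc(Cl)cc1`, is drawn with a formal positive charge on N1 and a formal negative charge on C7, and N1 is doubly bonded to the methylene carbon C9. In this molecule H10 is one of the three hydrogens on the methyl carbon C10. C10 is attached to C6, which also bears a para-chlorophenyl group and is doubly bonded to C3. The product, `[CH2:10]=[C:6](/[CH:3]=[CH:7]\[N:1](C)[CH3:9])c1ccc(Cl)cc1`, is drawn with no formal charge. In it the former H10 is bonded to C9, which is now a methyl group on N1, and C10 is a methylene end with two hydrogens. N1-C9 drops to a single bond, and C10-C6 rises to a double bond. Along the chain, C6-C3 drops to a single bond and C3-C7 rises to a double bond. The diene of the product is the chain C10, C6, C3, C7, and N1 stands on its end atom C7. The C3-C7 double bond of the product is drawn with N1 and C6 cis to each other. The class is one in which one molecule becomes another; both reaction energies are differences between the reactant and the product, each at its lowest located minimum, product side less reactant side; everything here is at B3LYP-D3(BJ)/def2-SVP in the gas phase, the geometries and harmonic frequencies too. This step's reaction energy: -18.3 kcal/mol in electronic energy, -17.6 kcal/mol with zero-point energy; the correction is +0.7 kcal/mol. Every vibration keeps some energy even at absolute zero, its zero-point energy, and the correction is the change of that energy; the number of molecules stays the same, so no free motion is traded for vibration: the correction comes from vibrations that have grown stiffer or softer. Over 17,607 computed steps of every class in which one molecule becomes another (up to 26 non-hydrogen atoms), the correction has a median of 0.0 kcal/mol, and four in five lie between -0.9 kcal/mol and +1.9 kcal/mol; a step of an unknown class can go by the rule by the count of molecules: its electronic reaction energy alone, with a margin of 1.9 kcal/mol. In this one class 127 steps are counted: median correction +1.0 kcal/mol, four fifths of them between +0.6 kcal/mol and +1.6 kcal/mol; this step's own correction lies inside that range. For a further step of the class: add 1.0 kcal/mol to its electronic reaction energy to obtain the one with zero-point energy; margin 0.6 kcal/mol (how far that range reaches from its median: at least four in five of the counted steps stay within that margin); the two margins come from how far the corrections scatter; the error of the level itself is in neither; a class whose margin is over half of its median (0.6 kcal/mol on 1.0 kcal/mol) settles the correction's sign in four cases of five and leaves its size between +0.6 kcal/mol and +1.6 kcal/mol: the sign carries over, the amount does not. Here the rule by the count of molecules leaves -18.3 kcal/mol as it stands, and the calculation gives -17.6 kcal/mol: a gap of 0.7 kcal/mol, inside that rule's margin of 1.9 kcal/mol. Worked with the class's median, -18.3 kcal/mol plus 1.0 kcal/mol comes to -17.3 kcal/mol, which lies 0.3 kcal/mol from the computed -17.6 kcal/mol, inside the class's margin of 0.6 kcal/mol; of the two the class's rule lands nearer.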